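`O=c1o[c:2](C(F)(F)F)[cH:4][cH:5][cH:9]1.OC[C:3]#[CH:7]>>O=C1O[C@@:2]2(C(F)(F)F)[CH:4]=[CH:5][C@@H:9]1[CH:7]=[C:3]2CO`

`C[c:2]1oc(=O)[cH:9][cH:5][cH:4]1.OC[C:3]#[CH:7]>>C[C@@:2]12OC(=O)[C@@H:9]([CH:5]=[CH:4]1)[CH:7]=[C:3]2CO`

Taken from left to right as drawn, the one reaction is a Diels-Alder reaction of a 2-pyrone with an alkyne and so is the other.

The trifluoromethyl member and the methyl member share their alkyne, a chain of three carbons with a hydroxyl group on its methylene end. In that alkyne, C3 carries the hydroxymethyl group and C7 carries a hydrogen. On the left-hand side of each reaction stand two separate molecules: this alkyne and a pyrone, a ring with a carbonyl group beside its ring oxygen. In the pyrone, C2 is the ring carbon bonded to the ring oxygen, C9 is the ring carbon bonded to the carbonyl carbon, and C4 and C5 lie between them. On the right-hand side stands one bicyclic molecule. It has two new bonds, C9-C7 and C2-C3, and no two atoms bonded on the left-hand side have lost their connection. C4-C2 and C9-C5 drop to single bonds, C5-C4 rises to a double bond, and C7-C3, a triple bond on the left-hand side, is a double bond on the right-hand side. Three bridges now join C2 and C9: the ring oxygen with the carbonyl carbon, C4 with C5, and C3 with C7. The one group that is changed stands on C2: a trifluoromethyl group in the trifluoromethyl member, a methyl group in the methyl member. On the left-hand side it sits on this ring carbon of the pyrone, one of the atoms whose bonds change; on the right-hand side it sits on the same atom, now bonded to the ring oxygen, C4 and C3.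

What is compared throughout is the reaction energy at B3LYP-D3(BJ)/def2-SVP in the gas phase; neither kind of energy has structures of its own: structures and harmonic frequencies are those of B3LYP-D3(BJ)/def2-SVP; a reaction energy is, for both members, the difference between the separate, relaxed molecules of the two sides, left-hand side subtracted from right-hand side; two reaction energies within 1.0 kcal/mol of each other are too close to call; otherwise the more negative one is named as the lower; in the zero-point-corrected energy each molecule's electronic energy is raised by the zero-point energy of its harmonic vibrations.

The reaction energies in electronic energy are -40.7 kcal/mol (the trifluoromethyl member) and -37.4 kcal/mol (the methyl member), so that the trifluoromethyl member lies 3.3 kcal/mol lower.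

Taken in the zero-point-corrected energy, the reaction energy is -36.6 kcal/mol in the trifluoromethyl member's case and -32.8 kcal/mol in the methyl member's, so that the trifluoromethyl member lies 3.8 kcal/mol lower.

The difference, the methyl member's reaction energy less the trifluoromethyl member's, is itself a reaction energy: that of a formal exchange, the methyl member's reaction run forwards and the trifluoromethyl member's run backwards.

As the kind of energy changes, the trifluoromethyl member's reaction energy shifts by +4.1 kcal/mol, the methyl member's by +4.6 kcal/mol; that takes the difference from +3.3 kcal/mol to +3.8 kcal/mol: a change of 0.5 kcal/mol.

In this class, where 533 pairs of 315 reactions are counted, 0.2 kcal/mol is the median size of a difference's change, 4.2 kcal/mol that of a reaction energy's shift; in eight pairs out of ten the change is 0.6 kcal/mol or less; a lower member can be named in electronic energy in 414 pairs: in the zero-point-corrected energy the same member is lower in 393, the other in none, and the call is too close in 21; that count includes this pair.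

In the case of one more pair from this class, the difference in electronic energy serves as the estimate in the zero-point-corrected energy, to within 0.6 kcal/mol eight times out of ten; in 393 of the 414 ranked pairs the lower member stays the same; for a single reaction energy the median shift is 4.2 kcal/mol, two times the difference's 0.2 kcal/mol or more; the 0.6 kcal/mol reflects how the differences scatter, not how accurate the harmonic treatment is.

Held against that rule, this pair's difference changes by 0.5 kcal/mol, within the rule's 0.6 kcal/mol; in electronic energy as in the zero-point-corrected energy, the lower reaction energy belongs to the trifluoromethyl member.

How often such an estimate holds was counted on some computed cases of the class; for further cases it may hold less often.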